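Start with the groups on the reacting atoms, which you can read straight off the drawing: `[Cl:5][C:9][Cl:8].COC(OC)[C:3]#[C:6]c1ccccc1>>COC(OC)[C:3]1=[C:6](c2ccccc2)[C@:9]1([Cl:5])[Cl:8]`.

As drawn, from left to right, this step is an addition of a singlet carbene to an alkyne (a cyclopropene forms).

What stands on the left? You have two molecules. One is dichlorocarbene, a single carbon, C9, that bears the chlorines Cl5 and Cl8 and has no hydrogen. The other is an alkyne whose triple bond joins C3 and C6, and each end of that triple bond carries one group. Which groups are they? C3 bears a dimethoxymethyl group, a carbon with two methoxy oxygens and one hydrogen. C6 bears a phenyl ring. The two ends of the alkyne carry different groups, and neither end has a hydrogen of its own.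

What stands on the right? You have one molecule, a cyclopropene, and its ring has three atoms. Every atom of the two molecules on the left stands in this one molecule on the right. Which bonds are new? Two bonds form: C9-C3 and C9-C6. Which bonds are gone? The drawing marks none as broken. What becomes of C3-C6? It is a triple bond on the left and a double bond on the right. And C9? It has two bonds on the left and four on the right.

The class is one in which two molecules become one; the two reaction energies told here are taken between the separate, relaxed molecules of the two sides, as the product side's energy less the reactant side's; energies, geometries and harmonic frequencies alike come from B3LYP-D3(BJ)/def2-SVP, gas phase; 298.15 K, every species an ideal gas at 1 atm.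

This step has an electronic reaction energy of -78.3 kcal/mol; in free energy it stands at -60.8 kcal/mol: a correction of +17.5 kcal/mol.

+14.6 kcal/mol is the entropy term by itself: two freely moving molecules have become one, which trades translation and rotation for vibration; beside the entropy term stands +2.9 kcal/mol of zero-point energy and thermal enthalpy.

For the 22,021 computed steps of whatever class in which two molecules become one, the largest with 28 non-hydrogen atoms, around a median of +18.1 kcal/mol, four in five of the corrections lie from +16.1 kcal/mol to +19.7 kcal/mol; without a class to go by, the estimate is the electronic reaction energy plus 18.1 kcal/mol, give or take 2.0 kcal/mol. That margin comes from the classes counted, most of them cycloadditions, and does not hold for every class: many steps that join two molecules add only about 15 kcal/mol.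

Within the class, over 239 counted steps, the correction has its median at +16.0 kcal/mol; +15.2 kcal/mol to +16.9 kcal/mol holds four of five; this step lies over that range.

On a further step of the class the estimate of the reaction energy in free energy is its electronic reaction energy plus 16.0 kcal/mol, give or take 0.9 kcal/mol, that range's farthest reach from its median; the two margins come from how far the corrections scatter; the error of the level itself is in neither.

On this step the coarser rule gives -60.2 kcal/mol against -60.8 kcal/mol computed: 0.6 kcal/mol apart, inside the coarser rule's margin of 2.0 kcal/mol.

The class's rule on this step: -78.3 kcal/mol plus 16.0 kcal/mol gives -62.3 kcal/mol, 1.5 kcal/mol from the computed -60.8 kcal/mol, outside the class's margin of 0.9 kcal/mol; on this step the rule by the count of molecules is the closer of the two. B3LYP-D3(BJ)/def2-SVP puts this step's electronic reaction energy too low: on the same geometries ωB97M-V/def2-TZVP gives -72.0 kcal/mol.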